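Question: how do the azide `N#CC[N:9]=[N+:3]=[N-:2]` and the alkene `[CH2:5]=[C:1](C)C=O` join to give `C[C@@]1(C=O)CN(CC#N)N=N1`, where on the path does the top of the barrier lie, and how high is it?

Answer. The bonds change within a ring of five atoms: N9, N3 and N2 of the azide, and C1 and C5 of the alkene. The labelled reaction is `N#CC[N:9]=[N+:3]=[N-:2].C[C:1](C=O)=[CH2:5]>>C[C@:1]1(C=O)[N:2]=[N:3][N:9](CC#N)[CH2:5]1`. N9 is the azide nitrogen that carries the cyanomethyl group, N3 is the central nitrogen with the formal positive charge, and N2 is the terminal nitrogen with the formal negative charge. C5 is the methylene end of the alkene. C1 bears the methyl group and the aldehyde group. Two bonds form: N9-C5 is a new bond, and N2-C1 is a new bond. In the drawn structures N9-N3 drops to a single bond, and C5-C1 drops to a single bond as well. The product is a five-membered ring in which N2 and N3 remain joined by a double bond. In the transition state the aldehyde carbonyl group is s-cis to the reacting C5-C1 double bond.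

Three things are open. How many stages does the path have? Where does the transition state lie along it? How far has each new bond come at the points that can be inspected?

Two conventions come in here. For the energies, the level is B3LYP-D3(BJ)/def2-SVP in the gas phase and the energies are given in electronic energy, unless something else is named; a barrier is counted from the complex of the two partners. For the bonds, by bond order is meant the Wiberg bond order in the IAO basis, by charge the IAO charge.

On the number of stages, the path has a single stage.

Now walk from the reactant end toward the product end, watching the two gaps that have to close, the one between N9 and C5 and the one between N2 and C1. On the way up, at 25% of the stretch of the path in which the bonds change the electronic energy at B3LYP-D3(BJ)/def2-SVP in the gas phase is 13.8 kcal/mol above the complex of the two partners, with N9-C5 at 2.24 Å (bond order 0.21), N2-C1 at 2.45 Å (0.14).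

Where is the top? According to the calculation, the transition state lies at 39% of the stretch of the path in which the bonds change. As a verdict on its position, judged by how far the bond changes have come, the transition state is early.

The next place to look lies beyond the top, and the same two gaps and their bond orders are again the thing to read. There, at 49% of the stretch of the path in which the bonds change the electronic energy at B3LYP-D3(BJ)/def2-SVP in the gas phase is 14.5 kcal/mol above the complex of the two partners, with N9-C5 at 1.97 Å (bond order 0.51), N2-C1 at 2.20 Å (0.38).

When does each new bond reach the middle of its change? For the bond at the methylene end, N9-C5 reaches half of its change at 48% of the stretch of the path in which the bonds change. For the bond at the substituted carbon, N2-C1 reaches half of its change at 57% of that stretch.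

What remains is the height. The path itself has a 15.7 kcal/mol barrier in electronic energy above the complex of the two partners at B3LYP-D3(BJ)/def2-SVP in the gas phase. A single-point energy on the same geometries yields a 20.0 kcal/mol barrier in electronic energy above the complex of the two partners at ωB97M-V/def2-TZVP//B3LYP-D3(BJ)/def2-SVP in the gas phase.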